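`[Au+:4]<-1(<-[C:3](c2ccc(cc2[NH2:5])-c2cc([nH]n2)Nc2ccc(cc2)S(=O)(=O)N)#[C:2]1C)<-[P:1](C)(C)C`

My organic partner is an aryl alkyne with a methyl group on C2, and it sits side-on on Au4 through C3 and C2. The aryl ring on C3 carries the amine N5 on a neighbouring ring carbon. It also carries a pyrazole ring, which leads through an amine link to a benzene ring with a sulfonamide group. The step: `[Au+:4]<-1(<-[C:3](c2ccc(cc2[NH2:5])-c2cc([nH]n2)Nc2ccc(cc2)S(=O)(=O)N)#[C:2]1C)<-[P:1](C)(C)C>>[Au:4](<-[P:1](C)(C)C)[C:3]1c2ccc(cc2[NH2+:5][C:2]=1C)-c1cc(Nc2ccc(S(=O)(=O)N)cc2)[nH]n1`. Arrows mark ligand atoms that lend electrons to the metal, and neighbouring carbons with arrows are held side-on as one unit. Now the metal. The ligands on Au4 at the start include trimethylphosphine. What happens to the bonds? By the drawing, C2-N5 forms, and Au4-C2 breaks. The step is the closure of a five-membered ring by a neighbouring heteroatom on a gold-bound alkyne. The new ring holds N5, C2, C3 and two aryl carbons. Both energies and geometries rest on OrbMol v2 (a neural network potential). One thing left to note. The whole holds one positive charge overall, with no counterion.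

The forecaster saw the drawing, the kind of step, the method and a note on the starting form, and no number. The forecaster took the phosphine-held gold for a moderate activator of the alkyne, with the metal sitting side-on on C2 and C3. It saw that the ring let N5 reach only C2, which made this an endo closure at the methyl-bearing carbon. It pictured Au4 slipping toward C3 to end as a sigma-bound vinyl gold, while the nitrogen lone pair had to turn out of conjugation with the arene; with a modest aniline nucleophile as well, it judged the barrier moderate. It weighed the new carbon-nitrogen bond, what it mistook for an aromatic ring (the new ring is not aromatic, as N5 is left with no lone pair) and the gold-carbon sigma bond against charge left on an ammonium nitrogen with no base at hand, and it settled on a mild release of energy. It placed the saddle fairly central to slightly early, with slippage at the metal running ahead of full bond formation.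

Now the calculated path. I want the energies first. OrbMol v2 was fitted to ωB97M-V/def2-TZVPD, and a small network taught at this level on like steps corrected the electronic energies. The electronic energies hold no zero-point energy. The measure is gas-phase electronic energy, from the starting minimum. The path climbs over a 13.4 kcal/mol barrier. The path began from one initial conformer. For the barrier the forecast came to 18.0 kcal/mol, 4.6 kcal/mol too high. The second minimum sits 8.4 kcal/mol below the first. For the end minus the start the guess came to -6.0 kcal/mol, 2.4 kcal/mol too high.

Then the geometry. I start with the alkyne. C3-C2 passes from 1.23 Å in the first minimum to 1.26 Å at the transition state and to 1.33 Å in the second minimum. Now I turn to the metal. Au4-C3 runs from 2.34 Å through 2.11 Å at the saddle to 2.07 Å. At the transition state the angle Au4-C3-C2 comes to 105°; it is 70° in the first minimum and 127° in the second minimum. At the transition state the angle P1-Au4-C3 is 176°, in the second minimum 179°. I finish on the two bonds I care about. C2-N5 is 2.33 Å at the transition state and 1.52 Å in the second minimum. For C2-N5 at the transition state the guess stood at 2.02 Å, 0.31 Å too short. Au4-C2 runs from 2.24 Å in the first minimum to 2.72 Å at the saddle point and to 3.06 Å in the second minimum. For Au4-C2 at the saddle point the guess stood at 2.75 Å, 0.03 Å too long.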